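The forecaster could see the structures, the bonds that change, the level and the medium; no number from the calculation was open to it. The reaction as drawn is `O=[c:5]1[o:4][n:1][c:6](-[c:9]2cccc(-c3cc(F)cc(F)c3)c2)[o:8]1>>O=[C:5]=[O:4].Fc1cc(F)cc(-c2ccc[c:9]([N:1]=[C:6]=[O:8])c2)c1`. As drawn, from left to right, this step is a loss of carbon dioxide from a dioxazolone to an isocyanate (the Lossen type). The reactant is a five-membered ring that carries one exocyclic carbonyl oxygen and one aryl group. That aryl group bears a second benzene ring with two fluorine atoms. In the ring, C5 holds the carbonyl oxygen and is joined to O4 and O8, while C6 is joined to N1, O8 and the aryl carbon C9. The drawing requires that C9-N1 forms and that C9-C6, N1-O4 and C5-O8 break. C6-O8 rises to a double bond and O4-C5 rises to a double bond, so C5 leaves with O4 and its carbonyl oxygen as carbon dioxide, and N1, C6 and O8 stay on the aryl ring as the isocyanate.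

The forecaster reasoned that the nitrogen-oxygen bond was weak and that its loosening would create an electrophilic nitrogen. It expected that bond to be substantially stretched at the transition state. The forecaster pictured the aryl ring bridging C6 and N1 at that point, with C9-C6 only moderately stretched. The forecaster judged that the nitrogen-oxygen cleavage would be far on while the aryl shift was still in progress and carbon dioxide had not yet separated. The forecaster concluded that the transition state should be central. The forecaster argued that thermolysis of such a ring would need considerable heating. A slightly electron-poor aryl group should nudge the barrier upward.

The ring's weak link is the natural place to begin, and the optimised structures have an N1-O4 distance of 1.40 Å at the reactant end of the path and an N1-O4 distance of 1.93 Å at the transition state. The forecast of 1.95 Å for N1-O4 was 0.02 Å too long, which counts as a hit. The migrating carbon comes next, with a C9-C6 distance of 1.46 Å at the reactant end of the path and a C9-C6 distance of 1.53 Å at the transition state. The forecast of 1.75 Å for C9-C6 was 0.22 Å too long. Elsewhere in the ring, the calculation has a C5-O8 distance of 1.38 Å at the reactant end of the path and a C5-O8 distance of 2.14 Å at the transition state. For the new bond at the nitrogen, the structures show a C9-N1 distance of 2.15 Å and a C9-N1 distance of 1.39 Å at the product end of the path.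

Distances alone leave open how far each bond has travelled, and for that measure bond orders are Wiberg bond orders in the IAO basis and charges are IAO charges, at B3LYP-D3(BJ)/def2-SVP. The saddle point carries N1-O4 with a bond order of 0.35 at the transition state and C9-C6 with a bond order of 0.85. Within the two fragments it carries C6-O8 with a bond order of 1.50 and O4-C5 with a bond order of 1.67. Scaled to each bond's whole journey, N1-O4 stands at 65% of its change in bond order, and C5-O8 stands at 80% of its change in bond order. On the aryl side, C9-C6 stands at 21% of its change in bond order, and C9-N1 stands at 15% of its change in bond order. The four forming and breaking bonds have made 45% of their change in bond order on average, and the same structure has a synchronicity of 0.59 at the transition state. On the look of the transition state, the blind forecast that the transition state would be central holds: this is a central transition state. The path has a single stage. The ring oxygens complete the electronic account, with O8 with a charge of -0.30 e at the reactant end of the path and O8 with a charge of -0.47 e at the transition state. The oxygen bound for carbon dioxide shows O4 with a charge of -0.21 e at the reactant end of the path and O4 with a charge of -0.30 e at the transition state.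

The energies remain. For all of them, barriers are counted from the reactant at its lowest located minimum; unless something else is named they are given in electronic energy, in the gas phase, at ωB97M-V/def2-TZVP//B3LYP-D3(BJ)/def2-SVP. Between the two sides of the equation, the calculation finds a reaction energy in electronic energy between the separate, relaxed molecules of the two sides at ωB97M-V/def2-TZVP//B3LYP-D3(BJ)/def2-SVP in the gas phase that comes to -38.2 kcal/mol. The step itself faces a barrier of 44.9 kcal/mol in electronic energy above the reactant at its lowest located minimum at ωB97M-V/def2-TZVP//B3LYP-D3(BJ)/def2-SVP in the gas phase. The blind forecast of 33.0 kcal/mol for the barrier in electronic energy above the reactant at its lowest located minimum at ωB97M-V/def2-TZVP//B3LYP-D3(BJ)/def2-SVP in the gas phase was 11.9 kcal/mol too low.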